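A student asks: how high is the barrier of this step, and how long is the forming bond at its transition state? `C(=O)(c1sccc1)Nc1cc(C(F)(F)F)cc([c:1]1)N(C[CH:5]=[CH2:4])C(=O)OC>>s1cccc1C(Nc1[c:1]2[CH2:4][CH:5]CN(c2cc(c1)C(F)(F)F)C(=O)OC)=O`

Begin with what the drawing shows. C1 carries the open valence on the benzene ring. One ring neighbour of C1 bears the carbamate nitrogen, and the other bears the nitrogen of the thiophene amide. The trifluoromethyl group stands on the ring across from C1. The carbamate nitrogen also holds the allyl chain, whose terminal methylene carbon C4 is joined to C5 by a double bond. C4-C1 forms, and C4-C5 becomes a single bond. What happens here is a closure of a six-membered ring by an aryl radical onto an allyl group.

What would one expect from these structures? The forecaster reasoned that the addition alone should have only a small intrinsic barrier. It thought the trifluoromethyl group would help a little. The forecaster expected the main cost to lie in the tether, which would have to bring C4 near the in-plane radical orbital. It argued that the twisted carbamate nitrogen and a folded allyl chain would add to that cost. These costs should lift the barrier over the intrinsic value. The forecaster judged that the transition state would be early and that the forming bond would remain long. It also thought the ring constraint might shorten that bond slightly.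

Now to the calculation. Behind both energies and geometries stands OrbMol v2, which is a neural network potential. For the energies, barriers start from the minimum at the start of the path, as gas-phase electronic energy.

Take the geometry next. The optimised structure shows C4-C1 of length 2.34 Å at the saddle point, beside C4-C5 measuring 1.34 Å in the transition state. The guess of 2.32 Å for C4-C1 is 0.02 Å shorter than the calculated value. The double bond of the allyl group enters as C4-C5 at 1.32 Å at the reactant end. The finished ring shows a C4-C1 distance of 1.51 Å at the product end and C4-C5 at 1.49 Å at the product end of the path.

As for the height, the step has a barrier that comes to 6.6 kcal/mol. The blind forecast of 7.5 kcal/mol for the barrier lies 0.9 kcal/mol over the calculated value. On the energy balance, the step shows a reaction energy of -37.8 kcal/mol between the two end minima. The barrier is that of one starting conformer. The potential was fitted to ωB97M-V/def2-TZVPD.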